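Question: for the cycloaddition `Cl[C:4]([CH:8]=[CH2:2])=[CH2:3].O=C1C=C(Cl)C(=O)[CH:5]=[CH:7]1>>O=C1C=C(Cl)C(=O)[C@H:5]2[CH2:2][CH:8]=[C:4](Cl)[CH2:3][C@@H:7]12`, how does the computed barrier differ among the levels applied to one set of optimised structures?

Answer. At the saddle point the reacting atoms C2, C8, C4, C3, C7 and C5 form a ring of six atoms, and the arrangement is exo. The diene `[CH2:2]=[CH:8][C:4](=[CH2:3])Cl` offers its two methylene ends, C2 and C3. C4 carries the chlorine atom and C8 carries a hydrogen atom. The quinone `O=C1[CH:7]=[CH:5]C(=O)C(Cl)=C1` has two carbon-carbon double bonds in its ring, and the one that reacts is C5-C7, the one free of chlorine. Reading from the drawn structures to the product `O=C1C(Cl)=CC(=O)[C@@H:7]2[CH2:3][C:4](Cl)=[CH:8][CH2:2][C@H:5]12`, two bonds form: C2-C5 is a new bond and C3-C7 is a new bond. Inside the diene, C2-C8 drops to a single bond and C4-C3 drops to a single bond, while C8-C4 rises to a double bond. In the quinone, C5-C7 drops to a single bond, and both of its carbon atoms become stereocentres at the junction of the two six-membered rings of the product.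

The saddle point and the minima on both sides were optimised once; every other level enters as a single point on those structures. For the energies that come next, the level is B3LYP-D3(BJ)/def2-SVP in the gas phase and the energies are given in electronic energy, unless something else is named; a barrier is counted from the separated molecules.

Two things are open. What does going to each of the other levels do to the barrier? And how high is the barrier at each of them?

The shifts are taken in the order of the names: the same basis set with the dispersion term left off, then the triple-zeta basis set, then the other functional with its own basis set. For the opening change, going from B3LYP-D3(BJ)/def2-SVP to B3LYP/def2-SVP//B3LYP-D3(BJ)/def2-SVP, in electronic energy in the gas phase, raises the barrier, counted from the separated molecules, by 10.8 kcal/mol. For the next, going from B3LYP-D3(BJ)/def2-SVP to B3LYP-D3(BJ)/def2-TZVP//B3LYP-D3(BJ)/def2-SVP, in electronic energy in the gas phase, raises the barrier, counted from the separated molecules, by 3.0 kcal/mol. For the remaining one, going from B3LYP-D3(BJ)/def2-SVP to M06-2X/6-31G(d)//B3LYP-D3(BJ)/def2-SVP, in electronic energy in the gas phase, raises the barrier, counted from the separated molecules, by 2.7 kcal/mol.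

Now the barriers themselves, in the same order. The geometry's own level yields a barrier in electronic energy above the separated molecules at B3LYP-D3(BJ)/def2-SVP in the gas phase that comes to 9.5 kcal/mol. The single point that comes next has a barrier in electronic energy above the separated molecules at B3LYP/def2-SVP//B3LYP-D3(BJ)/def2-SVP in the gas phase that comes to 20.3 kcal/mol. Then comes a barrier in electronic energy above the separated molecules at B3LYP-D3(BJ)/def2-TZVP//B3LYP-D3(BJ)/def2-SVP in the gas phase that comes to 12.6 kcal/mol. The list of barriers closes with a barrier in electronic energy above the separated molecules at M06-2X/6-31G(d)//B3LYP-D3(BJ)/def2-SVP in the gas phase that comes to 12.2 kcal/mol.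

How does the energy of the whole step, from the two separate reactants to the bicyclic product, come out at the four levels? At the level of the optimisation the step has a reaction energy of -44.5 kcal/mol in electronic energy between the separate, relaxed molecules of the two sides at B3LYP-D3(BJ)/def2-SVP in the gas phase. The next single point finds a reaction energy of -35.3 kcal/mol in electronic energy between the separate, relaxed molecules of the two sides at B3LYP/def2-SVP//B3LYP-D3(BJ)/def2-SVP in the gas phase. After that stands a reaction energy of -36.5 kcal/mol in electronic energy between the separate, relaxed molecules of the two sides at B3LYP-D3(BJ)/def2-TZVP//B3LYP-D3(BJ)/def2-SVP in the gas phase. The remaining value is a reaction energy of -49.8 kcal/mol in electronic energy between the separate, relaxed molecules of the two sides at M06-2X/6-31G(d)//B3LYP-D3(BJ)/def2-SVP in the gas phase. Outside that comparison, ωB97M-V/def2-TZVP, which benchmarks usually find more accurate, gives this step a barrier of 16.0 kcal/mol and a reaction energy of -45.9 kcal/mol on the same geometries.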